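Look first at what sits on the reacting atoms. One partner is `COC(=O)C[C:5]#[N+:1][S-:2]`. Its C5 is triple-bonded to N1, N1 carries a formal positive charge, and S2 at the end of the chain carries a formal negative charge. C5 also bears a methylene group, and that methylene leads on to the methyl ester group.

The other partner is `C=CC[CH:6]=[CH2:7]`. Its reacting double bond joins C6 and C7. C7 is a bare methylene end with two hydrogens, while C6 bears one hydrogen and the allyl group. The allyl group holds a second double bond, which carries no labels and stays as drawn in both products.

Which ends can meet? The dipole offers two ends, C5 and S2, and the alkene offers two, C6 and C7, which leaves two ways to pair them. On the path drawn as `COC(=O)C[C:5]#[N+:1][S-:2].C=CC[CH:6]=[CH2:7]>>C=CC[C@@H:6]1[S:2][N:1]=[C:5](CC(=O)OC)[CH2:7]1`, C5-C7 forms and S2-C6 forms. The allyl-bearing carbon ends up on sulfur, and this is the substituted carbon at sulfur path. On the path drawn as `COC(=O)C[C:5]#[N+:1][S-:2].C=CC[CH:6]=[CH2:7]>>C=CC[C@@H:6]1[C:5](CC(=O)OC)=[N:1][S:2][CH2:7]1`, C5-C6 forms and S2-C7 forms. The allyl-bearing carbon ends up on C5, and this is the substituted carbon at carbon path. Each product as drawn holds a five-membered ring with a carbon-nitrogen double bond, and the ester-bearing methylene and the allyl group stay on it as side chains.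

Which pairing should have the lower barrier? From the structures, the forecaster reasoned that the dipole would be the electron-poorer partner. It reasoned that the alkene would supply the filled orbital, with its largest coefficient on C7. It argued that the accepting orbital of the dipole would have its largest coefficient on C5. The forecaster argued that matching these coefficients would pair C5 with C7 and S2 with C6. The forecaster thought that the allyl chain would be only a weak donor and would polarize the alkene only weakly. The forecaster expected that the substituted carbon at sulfur path would have the lower barrier, and it guessed a value for the gap.

Energies are given in electronic energy at ωB97M-V/def2-TZVP//B3LYP-D3(BJ)/def2-SVP in the gas phase, unless something else is named, and a barrier is counted from the separated molecules. On the order of the two barriers, the blind forecast that the substituted carbon at sulfur path would have the lower barrier holds: the barrier in electronic energy above the separated molecules at ωB97M-V/def2-TZVP//B3LYP-D3(BJ)/def2-SVP in the gas phase on the substituted carbon at carbon path, 8.4 kcal/mol, is higher than that on the substituted carbon at sulfur path, 6.0 kcal/mol. The blind forecast of 2.0 kcal/mol for the gap by which the substituted carbon at sulfur path would lie below the other, both barriers taken in electronic energy above the separated molecules at ωB97M-V/def2-TZVP//B3LYP-D3(BJ)/def2-SVP in the gas phase, came out 0.4 kcal/mol too small, which counts as a hit.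

What do the two saddle points look like? By bond order is meant the Wiberg bond order in the IAO basis, at B3LYP-D3(BJ)/def2-SVP. One saddle point shows 2.23 Å for C5-C7 and 2.87 Å for S2-C6 at the transition state of the substituted carbon at sulfur path. Here C5-C7 stands at 28% of its change in bond order, and S2-C6 stands at 23% of its change in bond order. The other saddle point shows 2.28 Å for C5-C6 and 2.72 Å for S2-C7 at the transition state of the substituted carbon at carbon path. There C5-C6 stands at 28% of its change in bond order, and S2-C7 stands at 27% of its change in bond order. Where do these structures stand on the way from the reactants to the products? The transition state is early in both paths.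

What is the verdict between the two paths? The substituted carbon at sulfur path is favoured over the substituted carbon at carbon path, of the paths computed, and the barrier in electronic energy above the separated molecules at ωB97M-V/def2-TZVP//B3LYP-D3(BJ)/def2-SVP in the gas phase of the substituted carbon at sulfur path lies 2.4 kcal/mol below that of the substituted carbon at carbon path.

What of the products? The reaction energy in electronic energy between the separate, relaxed molecules of the two sides at ωB97M-V/def2-TZVP//B3LYP-D3(BJ)/def2-SVP in the gas phase on the substituted carbon at sulfur path, -57.8 kcal/mol, is lower than that on the substituted carbon at carbon path, -55.6 kcal/mol.

One question remains: what do the two barriers come to at the geometry's own level? The barrier in electronic energy above the separated molecules at B3LYP-D3(BJ)/def2-SVP in the gas phase on the substituted carbon at sulfur path, -0.2 kcal/mol, is lower than that on the substituted carbon at carbon path, 2.8 kcal/mol.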